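`Fc1c(F)c(F)c(/[CH:2]=[S+:9]/[O-:3])c(F)c1F.CS[CH:7]=[CH2:6]>>CS[C@H:7]1[C@@H:2](c2c(F)c(F)c(F)c(F)c2F)[S:9][O:3][CH2:6]1`

`Fc1cccc(/[CH:2]=[S+:9]/[O-:3])c1.CS[CH:7]=[CH2:6]>>CS[C@H:7]1[C@@H:2](c2cccc(F)c2)[S:9][O:3][CH2:6]1`

The two reactions shown share their class: either one, taken from left to right as drawn, is a 1,3-dipolar cycloaddition of a sulfine (a thiocarbonyl oxide) to an alkene.

The single change between the two reactions is the group on C2: the pentafluorophenyl member carries a pentafluorophenyl group there, and the 3-fluorophenyl member a 3-fluorophenyl group. The left-hand side of each reaction holds two molecules. One is the sulfine, in which C2 bears a hydrogen and the changed group and is double-bonded to S9; S9 bears O3, with a formal positive charge on S9 and a formal negative charge on O3. The other is methyl vinyl sulfide, the same in both members, with the methylthio group on C7 and a methylene end at C6. The right-hand side of each reaction holds one neutral molecule, a five-membered ring of C2, S9, O3, C6 and C7. It has two bonds that the left-hand side lacks: C2-C7 and O3-C6. C2-S9 drops to a single bond, and C7-C6 drops to a single bond. The two formal charges are gone. The changed group sits directly on C2, an atom whose bonds change, on both sides. On the left-hand side C2 is the carbon end of the sulfine; on the right-hand side it is the ring atom between S9 and C7. The fluorines stand further off, on the carbons of the benzene ring: five in the pentafluorophenyl member, and one, at a meta position, in the 3-fluorophenyl member.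

Right-hand side less left-hand side, taken between the separate, relaxed molecules of the two sides: that is either member's reaction energy; lower means further towards the negative; at 1.0 kcal/mol or less apart, two reaction energies are too close to call; the same structures, optimised at B3LYP-D3(BJ)/def2-SVP, are used for both kinds of energy, and the harmonic frequencies come from that level; the four reaction energies are computed at B3LYP-D3(BJ)/def2-SVP for the gas phase; the zero-point-corrected energy of a molecule is its electronic energy together with what its harmonic vibrations hold at absolute zero. The reaction energies in electronic energy are -37.6 kcal/mol (the pentafluorophenyl member) and -39.7 kcal/mol (the 3-fluorophenyl member); the two differ by 2.1 kcal/mol, with the 3-fluorophenyl member the lower. Taken in the zero-point-corrected energy, the reaction energy is -33.0 kcal/mol in the pentafluorophenyl member's case and -34.7 kcal/mol in the 3-fluorophenyl member's; the difference comes to 1.7 kcal/mol, and the lower value belongs to the 3-fluorophenyl member. Subtracting the pentafluorophenyl member's reaction energy from the 3-fluorophenyl member's gives the energy of a formal exchange: the 3-fluorophenyl member's reaction forwards, the pentafluorophenyl member's backwards. The step from electronic energy to the zero-point-corrected energy changes the reaction energy of the pentafluorophenyl member by +4.6 kcal/mol and that of the 3-fluorophenyl member by +5.0 kcal/mol; that takes the difference from -2.1 kcal/mol to -1.7 kcal/mol: a change of 0.4 kcal/mol. Within the class (495 counted pairs from 378 reactions), signs aside, the median is 4.8 kcal/mol for a reaction energy's shift and 0.2 kcal/mol for a difference's change, and 0.4 kcal/mol bounds the change in eight pairs out of ten; a lower member can be named in electronic energy in 384 pairs: in the zero-point-corrected energy the same member is lower in 364, the other in none, and the call is too close in 20; this pair was itself counted for the class. If a pair is a new one of this class, carry the difference in electronic energy over unchanged; eight times out of ten the difference in the zero-point-corrected energy lies within 0.4 kcal/mol of that; the ranking is kept in 364 of 384 ranked pairs; one reaction energy alone shifts by 4.8 kcal/mol in the median, at least double the 0.2 kcal/mol of a difference; whether the harmonic treatment is right in itself, these counts do not say. Held against that rule, this pair's difference changes by 0.4 kcal/mol, within the rule's 0.4 kcal/mol; in electronic energy as in the zero-point-corrected energy, the lower reaction energy belongs to the 3-fluorophenyl member.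

How often such an estimate holds was counted on some computed cases of the class; for further cases it may hold less often.

Oxidised sulfur needs a larger basis than def2-SVP. On the same geometries the more reliable ωB97M-V/def2-TZVP gives electronic reaction energies of -31.1 kcal/mol for the pentafluorophenyl member and -33.7 kcal/mol for the 3-fluorophenyl member.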